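How high is the barrier of this step, `CC(=O)OC[C:7]([S:3][CH2:1][CH:9]=[CH2:5])=[CH2:4]>>CC(=O)OC[C:7](=[S:3])[CH2:4][CH2:5][CH:9]=[CH2:1]`, and what does its transition state look like?

The forecaster thought of one cyclic shift of electrons through six atoms on seeing these structures. You can read those atoms off the drawing. S3 is bonded to C7 and to C1. C7 carries a double bond to C4 and also the acetoxymethyl group. C1 is bonded to C9, and C9 carries a double bond to C5. Reading from left to right, S3-C1 breaks and C4-C5 forms. C7-S3 rises to a double bond and C4-C7 drops to a single bond. C1-C9 rises to a double bond and C9-C5 drops to a single bond. C4, C7, S3, C1, C9 and C5 make up the ring of the transition state. On this path they lie roughly as in the boat form of cyclohexane, not as in its chair form.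

The step drawn here, read from left to right, is a Claisen-type [3,3]-sigmatropic rearrangement of an allyl vinyl or allyl aryl ether, sulfide or amine.

For the barrier, the forecaster reasoned that the long, weak sulfur-carbon bond would loosen the breaking bond. It reasoned, mistakenly, that sulfur would also hold the new carbon-sulfur double bond comfortably, when in fact the π bond of a simple thioketone is weak. The acetoxymethyl group was expected to do little from outside the ring. The forecaster expected the boat to lie above the chair because its two ends would be eclipsed. The forecaster guessed a barrier from those considerations.

The forecaster guessed a length for C4-C5 as a bond forming between two alkene carbons. It expected S3-C1 to stretch a little more in the boat than in the chair because the boat should be less compact.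

For the position of the transition state, the forecaster reasoned that a weak thiocarbonyl would replace a strong alkene, and that a strong carbon-carbon single bond would replace a weak sulfur-carbon one. It concluded that the reaction would be close to thermoneutral, and that the transition state should sit midway between reactant and product.

Now the calculation. Unless something else is named, barriers are counted from the reactant at its lowest located minimum and given in electronic energy, in the gas phase, at PBE0-D3(BJ)/def2-TZVP//B3LYP-D3(BJ)/def2-SVP.

How high is the climb? In the calculation, keeping the structures of the saddle point and of the minima on both sides as B3LYP-D3(BJ)/def2-SVP gave them, the barrier in electronic energy above the reactant at its lowest located minimum in the gas phase is 22.7 kcal/mol at B3LYP-D3(BJ)/def2-SVP, 23.6 kcal/mol at B3LYP-D3(BJ)/def2-TZVP, 27.0 kcal/mol at M06-2X/6-311+G(d,p), 30.4 kcal/mol at ωB97X-D/def2-TZVP and 25.9 kcal/mol at PBE0-D3(BJ)/def2-TZVP. The blind forecast of 30.0 kcal/mol for the barrier in electronic energy above the reactant at its lowest located minimum at PBE0-D3(BJ)/def2-TZVP//B3LYP-D3(BJ)/def2-SVP in the gas phase proved 4.1 kcal/mol too high. The step as a whole comes with a reaction energy of -2.4 kcal/mol in electronic energy between the reactant and the product, each at its lowest located minimum at PBE0-D3(BJ)/def2-TZVP//B3LYP-D3(BJ)/def2-SVP in the gas phase.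

The geometry of the saddle point comes next. On the forming side, the path ends with C4-C5 at 1.55 Å at the product end of the path, and the optimised saddle point has C4-C5 at 2.22 Å at the transition state. The forecast of 2.35 Å for C4-C5 proved 0.13 Å too long, which counts as a hit.

The breaking side shows S3-C1 at 1.86 Å at the reactant end of the path and S3-C1 at 2.47 Å at the transition state. The forecast of 2.40 Å for S3-C1 proved 0.07 Å too short, which counts as a hit.

Bond orders give the second view of this structure, and the charges are IAO charges and the bond orders are of Wiberg's kind, in the IAO basis, at B3LYP-D3(BJ)/def2-SVP. The two bonds drawn as forming and breaking show a C4-C5 bond order of 0.37 at the transition state and an S3-C1 bond order of 0.39. Around the rest of the ring, the computed structure has a C7-S3 bond order of 1.39 and a C1-C9 bond order of 1.50. Beside these stand a C4-C7 bond order of 1.50 and a C9-C5 bond order of 1.45.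

How far has each bond come? In the calculation, C4-C5 has covered 38% of the way to its product bond order, and S3-C1 has covered 60% of the way to its product bond order. At the transition state, C4-C5 is less advanced than S3-C1. The two forming and breaking bonds have made 49% of their change in bond order on average at the transition state, with a synchronicity of 0.78 at the transition state. The path runs in one stage. The blind forecast that the transition state would be central holds: the transition state is central.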